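`[F:4][C:3][F:6].Brc1ccc([C:9]#[C:5]c2ccccc2)cc1`

Which bonds have to be made here, and which broken: C3-C9, C3-C5, C9-C5? Look at the reaction as drawn, and keep your eye on the atom labels: `[F:4][C:3][F:6].Brc1ccc([C:9]#[C:5]c2ccccc2)cc1>>Brc1ccc([C:9]2=[C:5](c3ccccc3)[C@@:3]2([F:4])[F:6])cc1`. The step drawn here, read from left to right, is an addition of a singlet carbene to an alkyne (a cyclopropene forms).

Take the left-hand side apart. What is the carbene? It is difluorocarbene, `[F:4][C:3][F:6]`: a single carbon, C3, bearing F4 and F6 and nothing else. Count the bonds at C3 and you reach two, with no hydrogen among them. The other molecule, `Brc1ccc([C:9]#[C:5]c2ccccc2)cc1`, is a diarylalkyne, and its triple bond runs between C9 and C5. What sits on those two carbons? C9 carries a benzene ring with a bromine atom at the para position, and C5 carries an unsubstituted phenyl ring. Neither alkyne carbon bears a hydrogen, and the carbon-bromine bond is drawn unchanged on both sides of the arrow.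

Now to the opening question. Two bonds form: C3-C9 is a new bond and C3-C5 is a new bond, each running from the carbene carbon to one alkyne carbon. C9-C5 stays in place, and as drawn it goes from a triple bond to a double bond. Does anything break? Nothing in the drawing does: every atom of both molecules ends up in the one product.

What do you have at the end? It is `[F:4][C:3]1([F:6])[C:5](c2ccccc2)=[C:9]1c1ccc(Br)cc1`, with a new three-membered carbon ring made of C3, C5 and C9. The double bond between C9 and C5 lies in that ring, and C3 now has four single bonds, to F4, F6, C5 and C9.

Gas phase, electronic energies, barriers from the complex of the two partners; the geometries come from B3LYP-D3(BJ)/def2-SVP. From the separated molecules this step's barrier at B3LYP-D3(BJ)/def2-SVP reads 0.8 kcal/mol; they first bind to a complex 4.9 kcal/mol below them, and from that complex the barriers here are counted. Keep basis-set superposition in mind: with a double-zeta basis, partners that sit close use each other's basis functions, so the complex and the saddle point both come out a few kcal/mol too low relative to the separated molecules. Between B3LYP-D3(BJ)/def2-SVP and B3LYP-D3(BJ)/def2-TZVP this step's barrier moves by 0.0 kcal/mol: from 5.7 kcal/mol to 5.7 kcal/mol. Its class, 111 steps computed alike, has a median of +0.6 kcal/mol for that change, with eight of ten from 0.0 kcal/mol to +1.1 kcal/mol: this step lies at the lower edge of that span. In eight of ten or more of these steps the class's median, added to the barrier at B3LYP-D3(BJ)/def2-SVP, gave the barrier at B3LYP-D3(BJ)/def2-TZVP to within 0.6 kcal/mol: on a next step of the class computed alike allow for that much. For this step the sum is 6.3 kcal/mol and the barrier at B3LYP-D3(BJ)/def2-TZVP 5.7 kcal/mol: 0.6 kcal/mol apart, within the allowance; with nothing added the two barriers lie 0.0 kcal/mol apart; this step is itself among the 111 steps counted.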